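`COC(=O)[C@@:7]12[C@](C)(CO)C[C@@H:1]([CH:5]=[CH:6]1)[O:4][C:8]2=O`

C7 carries a methyl ester group and is bonded to C6, to the carbonyl carbon C8, and to a quaternary carbon that bears a methyl and a hydroxymethyl group. C1 carries one hydrogen and is bonded to a methylene carbon, to C5 and to O4. C5 and C6 are joined by a double bond, and C8 and O4 form a bridge between C7 and C1. The reaction as drawn is `COC(=O)[C@@:7]12[C@](C)(CO)C[C@@H:1]([CH:5]=[CH:6]1)[O:4][C:8]2=O>>COC(=O)[C:7]1=[CH:6][CH:5]=[CH:1]C[C@@]1(C)CO.O=[C:8]=[O:4]`. As drawn, from left to right, this step is a retro-Diels-Alder loss of carbon dioxide from the bicyclic adduct of a 2-pyrone and an alkene.

C7-C8 breaks and C1-O4 breaks. In the drawn products, C7-C6 rises to a double bond, C5-C1 rises to a double bond, C6-C5 drops to a single bond, and O4-C8 rises to a double bond.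

From the structures one would expect a single concerted event in which a six-electron cyclic array rearranges. The forecaster reasoned that C7-C8 would change first since it joins two fully substituted carbons and should be the weaker bond. The forecaster argued that the ester group on C7 would assist that cleavage by delocalizing electron density. The forecaster expected C1-O4 to lag as the stronger bond. The forecaster mistakenly held that O4 should accept emerging negative character poorly until the carbon dioxide has nearly formed, whereas an acyloxy oxygen accepts it well, as in a carboxylate. The transition state should lie near the middle of the path with the skeleton stretched but largely intact. The forecaster assumed that neither the reactant nor the product diene would enjoy special stabilization. It judged that the barrier would be typical of concerted extrusions from bridged lactones.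

For the energies along the path, barriers are counted from the minimum at the reactant end of the path; unless something else is named they are given in electronic energy, in the gas phase, at B3LYP-D3(BJ)/def2-SVP. For the bonds, by bond order is meant the Wiberg bond order in the IAO basis, by charge the IAO charge. The two bonds to watch are C7-C8 and C1-O4. 1% into the stretch of the path in which the bonds change, the electronic energy at B3LYP-D3(BJ)/def2-SVP in the gas phase stands at 4.9 kcal/mol above the minimum at the reactant end of the path; C7-C8 is 1.58 Å long (bond order 0.87), C1-O4 is 1.58 Å long (0.82).

Where does the transition state lie? The transition state comes at 50% of the stretch of the path in which the bonds change. How far have C7-C8 and C1-O4 moved at that point? 50% into the stretch of the path in which the bonds change, the electronic energy at B3LYP-D3(BJ)/def2-SVP in the gas phase stands at 28.5 kcal/mol above the minimum at the reactant end of the path; C7-C8 is 1.90 Å long (bond order 0.51), C1-O4 is 2.07 Å long (0.31). The blind forecast that the transition state would be central holds: judged by how far the bond changes have come at the transition state, 54% on average (under 40% early, over 60% late), the transition state is central; the per cent of the stretch says where it lies on the way, which is another measure.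

The climb comes out as a barrier of 35.0 kcal/mol in electronic energy above the minimum at the reactant end of the path at ωB97M-V/def2-TZVP//B3LYP-D3(BJ)/def2-SVP in the gas phase. The path's own figure is a barrier of 28.5 kcal/mol in electronic energy above the minimum at the reactant end of the path at B3LYP-D3(BJ)/def2-SVP in the gas phase. The blind forecast of 33.0 kcal/mol for the barrier in electronic energy above the minimum at the reactant end of the path at B3LYP-D3(BJ)/def2-SVP in the gas phase lies 4.5 kcal/mol over the calculated value.

Do C7-C8 and C1-O4 change together or one after the other? C7-C8 is half changed at 54% of the stretch of the path in which the bonds change, and C1-O4 is half changed at 40% of that stretch. The blind forecast that C7-C8 would change before C1-O4 along the path has the numbers leaning against it: they put C1-O4 ahead, though not by enough on every measure for a firm call. The forecast that the path would run in one stage holds: the path has a single stage.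

C7-C8 and C1-O4 are the bonds to read once more. 97% into the stretch of the path in which the bonds change, the electronic energy at B3LYP-D3(BJ)/def2-SVP in the gas phase stands at 6.7 kcal/mol above the minimum at the reactant end of the path; C7-C8 is 2.42 Å long (bond order 0.08), C1-O4 is 2.39 Å long (0.03). The point at 97% of that stretch is not the path's end: its energy stands 23.0 kcal/mol above the minimum at the product end of the path. The step has a reaction energy in electronic energy between the minima at the two ends of the path at B3LYP-D3(BJ)/def2-SVP in the gas phase that comes to -16.3 kcal/mol.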